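Start with the drawings. The azide is `Cc1ccc([N:2]=[N+:8]=[N-:9])cc1`. N2 carries the aryl ring with its para methyl group, N8 sits in the middle of the chain, and N9 is the bare end. The alkyne is `COC(=O)C[C:3]#[CH:4]`. C3 carries a methylene that leads on to the methyl ester, and C4 carries only its hydrogen. So each partner has one end with a group on it and one end without.

Two orientations are open, and two bonds form in each. The substituted carbon at substituted nitrogen path pairs the two ends that carry groups: `Cc1ccc([N:2]=[N+:8]=[N-:9])cc1.COC(=O)C[C:3]#[CH:4]>>COC(=O)C[c:3]1[n:2](-c2ccc(C)cc2)[n:8][n:9][cH:4]1`. Here N2-C3 forms, N9-C4 forms, and the ring closes to `COC(=O)C[c:3]1[cH:4][n:9][n:8][n:2]1-c1ccc(C)cc1`. The substituted carbon at terminal nitrogen path swaps the pairing: N2-C4 forms, N9-C3 forms, and the product is `COC(=O)C[c:3]1[cH:4][n:2](-c2ccc(C)cc2)[n:8][n:9]1`. Either product has a five-membered ring with three nitrogens and two carbons. The aryl ring stays on N2 and the ester arm stays on C3. What differs is which neighbour N2 gets in the ring: C3 on one path, C4 on the other.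

The forecaster reasoned that the methylene would insulate the ester from the triple bond. It reasoned that orbital coefficients should mildly favour N2 with C3 and N9 with C4, but that this bias would be small for a saturated group. The forecaster pictured the aryl ring and the ester-bearing methylene approaching each other across the forming bond on the substituted carbon at substituted nitrogen path. It thought that the other path would push the methylene ester to the far side of the ring. The forecaster judged that this relief would slightly outweigh the weak electronic bias. The forecaster expected that the two transition states would lie close together, with the substituted carbon at terminal nitrogen path having the marginally lower barrier.

Energies are given in electronic energy at ωB97M-V/def2-TZVP//B3LYP-D3(BJ)/def2-SVP in the gas phase and a barrier is counted from the separated molecules, unless something else is named. The blind forecast that the substituted carbon at terminal nitrogen path would have the lower barrier does not hold: the barrier in electronic energy above the separated molecules at ωB97M-V/def2-TZVP//B3LYP-D3(BJ)/def2-SVP in the gas phase on the substituted carbon at substituted nitrogen path, 16.7 kcal/mol, is lower than that on the substituted carbon at terminal nitrogen path, 19.9 kcal/mol. Now the size of the gap. The blind forecast of 1.2 kcal/mol for the gap by which the substituted carbon at terminal nitrogen path would lie below the other, both barriers taken in electronic energy above the separated molecules at ωB97M-V/def2-TZVP//B3LYP-D3(BJ)/def2-SVP in the gas phase, came out 4.4 kcal/mol too large.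

Next, the transition states themselves. The bond orders are of Wiberg's kind, in the IAO basis, at B3LYP-D3(BJ)/def2-SVP. How far have the two new bonds come on the substituted carbon at substituted nitrogen path? N2-C3 has covered 20% of the way to its product bond order at the transition state of the substituted carbon at substituted nitrogen path, and N9-C4 has covered 26% of the way to its product bond order. The two forming bonds have made 23% of their change in bond order on average, with a synchronicity of 0.87 at the transition state of the substituted carbon at substituted nitrogen path.

Now the other orientation. N2-C4 has covered 22% of the way to its product bond order at the transition state of the substituted carbon at terminal nitrogen path, and N9-C3 has covered 22% of the way to its product bond order. N9-C3 and N2-C4 are about equally far along at the transition state of the substituted carbon at terminal nitrogen path. The two forming bonds have made 22% of their change in bond order on average at the transition state of the substituted carbon at terminal nitrogen path, with a synchronicity of 0.99 at the transition state of the substituted carbon at terminal nitrogen path.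

Setting the two barriers side by side, the barrier in electronic energy above the separated molecules at ωB97M-V/def2-TZVP//B3LYP-D3(BJ)/def2-SVP in the gas phase of the substituted carbon at terminal nitrogen path lies 3.2 kcal/mol above that of the substituted carbon at substituted nitrogen path. The substituted carbon at substituted nitrogen path is favoured over the substituted carbon at terminal nitrogen path, of the paths computed.

What sets the two saddle points apart? The transition state is early in both paths. On bond progress, the mean share of their change in bond order that the two forming bonds have made at the transition state of the substituted carbon at substituted nitrogen path, 23%, and that at the transition state of the substituted carbon at terminal nitrogen path, 22%, are about the same. On how evenly the two new bonds share that progress, the synchronicity at the transition state of the substituted carbon at terminal nitrogen path, 0.99, is larger than that at the transition state of the substituted carbon at substituted nitrogen path, 0.87.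

The products come next: the reaction energy in electronic energy between the separate, relaxed molecules of the two sides at ωB97M-V/def2-TZVP//B3LYP-D3(BJ)/def2-SVP in the gas phase on the substituted carbon at terminal nitrogen path, -75.1 kcal/mol, is lower than that on the substituted carbon at substituted nitrogen path, -73.4 kcal/mol. Last, the barriers at the geometry's own level: the barrier in electronic energy above the separated molecules at B3LYP-D3(BJ)/def2-SVP in the gas phase on the substituted carbon at terminal nitrogen path, 14.3 kcal/mol, is higher than that on the substituted carbon at substituted nitrogen path, 10.2 kcal/mol.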